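Notes on this step, groups first: `CC(=O)O[C:8]1=[CH:4][C:5](=O)[C@H:3]1F>>CC(=O)O/[C:8]([CH:4]=[C:5]=O)=[CH:3]\F`. C3 carries the fluorine and one hydrogen, and it is the stereocentre of the reactant. Its neighbour C8 carries the acetoxy group through the ester oxygen. C4, joined to C8 by the double bond, carries one hydrogen and nothing else. C5 is the ketone carbon, joined to C4 and to C3. That makes the reactant a four-membered ring with one double bond and one ketone, a cyclobutenone. So the fluorine sits on the saturated carbon next to the carbonyl, and the acetoxy group sits on an alkene carbon.

Now the product side. The ring is gone, and the carbons form an open chain in the order C3, C8, C4, C5. C5 keeps its oxygen and ends as the middle carbon of a ketene, with C4 on one side and the oxygen on the other. C3 is now an alkene carbon bearing its fluorine and hydrogen, so the stereocentre is gone. The product is drawn with a defined double bond at that end, the fluorine and the acetoxy oxygen on the same side.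

Going through the two drawings bond by bond: C5-C3 breaks. C8-C3 rises to a double bond. C4-C8 drops to a single bond. C5-C4 rises to a double bond. Those are all four bonds of the ring: one breaks, none forms, and three change order. The acetoxy group stays as it is, and the fluorine and both hydrogens stay on their carbons. One molecule goes in and one isomer comes out. What is left to ask is how high the saddle point between the two structures stands.

Each number in a solvent rests on single points at the gas-phase geometries, in electronic energy at B3LYP-D3(BJ)/def2-SVP, and is set against the gas phase; the barrier is counted from the minimum at the reactant end of the path; up to 0.5 kcal/mol counts as about the same. The calculation gives the opening a barrier of 21.9 kcal/mol in the gas phase. In the conductor-like model acetonitrile raises the barrier by 2.1 kcal/mol and toluene raises it by 1.2 kcal/mol. In SMD acetonitrile raises the barrier by 2.9 kcal/mol and toluene raises it by 1.9 kcal/mol. The two continuum models part most for acetonitrile: SMD gives a barrier 0.8 kcal/mol higher than the conductor-like model. The charges are IAO charges. The labelled atoms are the carbons of the reactant's ring, C3, C4, C5 and C8: C5-C3 breaks, C5-C4 rises to a double bond, C8-C3 rises to a double bond, and C4-C8 drops to a single bond. The labelled atoms bear about as much charge, whatever its sign, at the transition state as at the reactant end of the path. Of every 100 steps computed alike whose labelled atoms bear about as much charge, signs aside, at the transition state, acetonitrile in the conductor-like model lowers the barrier in 51, leaves it about the same in 33 and raises it in 16: this step is one of the 16 with the higher barrier; in SMD acetonitrile raises this step's barrier.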